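The bonds that have to change in `CC1(c2c(F)c(F)c(F)c(F)c2F)C[C:3](=[O+:8][O-:4])C1>>CC1(c2c(F)c(F)c(F)c(F)c2F)C[C:3]2(C1)[O:8][O:4]2` are C3-O4, which forms, and C3-O8, which drops to a single bond. As drawn, from left to right, this step is a closure of a carbonyl oxide to a dioxirane. The molecule on the left is a cyclobutane. Its ring carbon opposite C3 bears a methyl group and a pentafluorophenyl group, the aryl ring having fluorine on all five of its free positions. The unit at C3 is a chain of two oxygens: O8 is the inner atom, double-bonded to C3 and carrying a formal positive charge, and O4 is the terminal atom, carrying a formal negative charge. The molecule as a whole is neutral. The molecule on the right is its isomer, a spiro compound with no formal charges: a three-membered ring of one carbon and two oxygens shares its carbon with the cyclobutane. O4, terminal on the left, is bonded to two atoms on the right, and the new bond ties it to the very carbon that already holds O8. C3 has three bonded neighbours on the left and four on the right, and it carries no hydrogen on either side. A single level serves throughout, B3LYP-D3(BJ)/def2-SVP in the gas phase, for geometries and harmonic frequencies too; both reaction energies are differences between the reactant and the product, each at its lowest located minimum, product side less reactant side; the class is one in which one molecule becomes another. This step's reaction energy is -22.6 kcal/mol in electronic energy and -21.9 kcal/mol with zero-point energy: a correction of +0.7 kcal/mol. Every vibration keeps some energy even at absolute zero, its zero-point energy, and the correction is the change of that energy; the number of molecules stays the same, so no free motion is traded for vibration: the correction comes from vibrations that have grown stiffer or softer. Leaving the class aside and counting all 17,607 computed steps in which one molecule becomes another, none larger than 26 non-hydrogen atoms, the corrections centre on a median of 0.0 kcal/mol, with four in five between -0.9 kcal/mol and +1.9 kcal/mol; so the rule by the count of molecules reads, for a step of no known class: its electronic reaction energy unchanged, with 1.9 kcal/mol as the margin. Taken by itself, this class has 32 counted steps with a median correction of +0.6 kcal/mol, and +0.3 kcal/mol to +0.8 kcal/mol holds four in five; this step lies inside that range. Knowing the class sharpens the estimate: add 0.6 kcal/mol to the electronic reaction energy of a further step to reach the one with zero-point energy, margin 0.3 kcal/mol (how far that range reaches from its median: at least four in five of the counted steps stay within that margin); neither margin says how accurate a reaction energy is at this level: each measures the spread of the correction. This step by the count of molecules: -22.6 kcal/mol unchanged, against -21.9 kcal/mol from the calculation, a gap of 0.7 kcal/mol, inside the count's margin of 1.9 kcal/mol. The class's rule yields -22.6 kcal/mol plus 0.6 kcal/mol, that is -22.0 kcal/mol, and leaves 0.1 kcal/mol to the computed -21.9 kcal/mol: inside the class's margin of 0.3 kcal/mol; the nearer estimate is the class's.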